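`C[CH2:4][OH:1].C1COC(C[CH:3]=[O:2])O1>>C[CH:4]=[O:1].C1COC(C[CH2:3][OH:2])O1`

`C[CH2:4][OH:1].Clc1ccc(C[CH:3]=[O:2])cc1>>C[CH:4]=[O:1].Clc1ccc(C[CH2:3][OH:2])cc1`

As drawn, from left to right, either reaction is an uncatalysed transfer of two hydrogens from an alcohol to a carbonyl group.

One swap separates the two structures: the group on the methylene carbon of the aldehyde. The 1,3-dioxolan-2-yl member has a five-membered ring there, made of three carbons and two oxygens and attached through the carbon between the two oxygens. The 4-chlorophenyl member has a six-membered carbon ring there, with chlorine on the ring carbon opposite the point of attachment. Everything else in the reactants is shared. The alcohol in both is ethanol: O1 is its oxygen, C4 the carbon bearing that oxygen, H4 sits on C4 and H1 on O1. In the aldehyde, C3 is the carbonyl carbon and O2 the carbonyl oxygen. Same bond changes in both members: H4-C3 and H1-O2 form, H4-C4 and O1-H1 break. C4-O1 rises to a double bond, and C3-O2 drops to a single bond. Location of the swap, for my notes: the group is bonded to the methylene carbon, and that methylene carbon is bonded to C3. One carbon therefore stands between the group and C3. Products: acetaldehyde from the ethanol in both members, plus a primary alcohol that keeps the member's group.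

Each structure is the one optimised at B3LYP-D3(BJ)/def2-SVP, whatever the level of its energy; at 1.0 kcal/mol or less a gap counts as too close to call; electronic energy and the gas phase apply to every barrier here; both members' barriers are counted from the separated molecules.

For the 1,3-dioxolan-2-yl member the barrier at B3LYP/def2-SVP is 21.9 kcal/mol, for the 4-chlorophenyl member it is 23.3 kcal/mol; the gap is 1.4 kcal/mol, and the lower barrier is the 1,3-dioxolan-2-yl member's.

The 1,3-dioxolan-2-yl member comes to a barrier of 17.1 kcal/mol at B3LYP-D3(BJ)/def2-SVP, the 4-chlorophenyl member to one of 18.2 kcal/mol; the 1,3-dioxolan-2-yl member's is the lower by 1.1 kcal/mol.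

Going from B3LYP/def2-SVP to B3LYP-D3(BJ)/def2-SVP, the barrier of the 1,3-dioxolan-2-yl member moves by -4.8 kcal/mol, that of the 4-chlorophenyl member by -5.1 kcal/mol; the gap between the two, counted as the 4-chlorophenyl member's barrier less the 1,3-dioxolan-2-yl member's, changes from +1.4 kcal/mol to +1.1 kcal/mol, by 0.3 kcal/mol.

Across 250 counted pairs of 226 reactions in this class, the median size of a barrier's move is 5.2 kcal/mol, that of a gap's move 0.6 kcal/mol; 1.2 kcal/mol or less is the move of eight gaps in ten; of the 144 pairs whose gap is called at B3LYP/def2-SVP, the order at B3LYP-D3(BJ)/def2-SVP is the same in 111, the reverse in none and too close to call in 33; the count takes in this pair too.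

As for a further pair of this class, what the gap is at B3LYP/def2-SVP serves as the estimate at B3LYP-D3(BJ)/def2-SVP, and eight of ten stay within 1.2 kcal/mol of that; a barrier by itself moves by 5.2 kcal/mol in the median, at least twice as far as a gap (0.6 kcal/mol); these numbers are on the change of level alone, not on how true either level is.

Here the gap moves by 0.3 kcal/mol, which is within the allowance of 1.2 kcal/mol; the pair's order holds: the 1,3-dioxolan-2-yl member has the lower barrier at B3LYP/def2-SVP and at B3LYP-D3(BJ)/def2-SVP.

How often such an estimate holds was counted on some computed cases of the class; for further cases it may hold less often.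

With the geometries unchanged, a better level, ωB97M-V/def2-TZVP, gives barriers of 26.4 kcal/mol for the 1,3-dioxolan-2-yl member and 26.6 kcal/mol for the 4-chlorophenyl member.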